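`C[C:3](=[CH:4]/O)/[C:9](O)=[CH:5]\N`

The ring of reacting atoms at the saddle point has four members, in the order C3, C4, C9, C5. The step as drawn: `C[C:3](=[CH:4]/O)/[C:9](O)=[CH:5]\N>>C[C:3]12[CH:4](O)[C:9]1(O)[CH:5]2N`. The steps of one class all share one pattern of changing bonds between the same elements; in this step two carbon-carbon bonds form and two carbon-carbon double bonds become single bonds; the members are steps that start from one molecule, taken from a public data set and computed anew. In the steps of one class the same bonds change and the same ones share an atom; the members have at most 9 non-hydrogen atoms.

The reactant is a single open-chain diene. Its carbon backbone runs C4, C3, C9, C5, with a double bond at each end, C3-C4 and C9-C5, and a single link between C3 and C9. C3 carries a methyl group and C9 a hydroxyl group. The end carbon C4 has a hydroxyl group and a hydrogen, and the end carbon C5 has an amino group and a hydrogen.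

C9-C4 forms, joining the end carbon C4 to the inner carbon C9. C3-C5 forms, joining the other end carbon to the other inner carbon. C3-C4 drops to a single bond, and C9-C5 drops to a single bond. The product is bicyclic: one three-membered ring of C3, C4 and C9 and another of C3, C5 and C9, sharing the link between C3 and C9. C3 now bears its methyl group and three ring neighbours, and C9 its hydroxyl group and three ring neighbours.

B3LYP-D3(BJ)/def2-SVP, gas phase, for energies, geometries and harmonic frequencies alike; in this class one molecule passes through the saddle point, and both barriers count from the minimum at the reactant end of the path. The zero-point energy is the vibrational energy left at absolute zero; the saddle point's share less the starting point's is added to the electronic barrier. This step has an electronic barrier of 72.5 kcal/mol; with zero-point energy it stands at 70.0 kcal/mol: a correction of -2.5 kcal/mol. Four in five of 45 counted steps of the class show a correction from -2.5 kcal/mol to -0.2 kcal/mol, median -1.7 kcal/mol; this step's correction lies at the lower end of that range. A margin of 1.5 kcal/mol around the electronic barrier less 1.7 kcal/mol took in at least four in five of these steps: keep it for a further step. On this step the rule predicts 70.8 kcal/mol, the calculation finds 70.0 kcal/mol, 0.8 kcal/mol away, inside the margin.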